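The question is which bonds are made and broken in the step `C[C:6]#[N+:7][CH2-:1].C[C:8]#[C:4]c1ccc(Cl)cc1>>C[C:6]1=[N:7][CH2:1][C:8](C)=[C:4]1c1ccc(Cl)cc1`, and how the step stands within its class in the calculation. As drawn, from left to right, this step is a 1,3-dipolar cycloaddition of a nitrile ylide to an alkyne. C6-C4 and C1-C8 are the two bonds to make, and no bond breaks outright as drawn. C4-C8 drops to a double bond. Two molecules stand on the left. The nitrile ylide is a chain of three atoms: C6 carries a methyl group and is joined by a triple bond to N7, which bears a formal positive charge, and N7 is joined by a single bond to C1, a methylene end with a formal negative charge. In the alkyne, C4 carries a para-chlorophenyl group and C8 carries a methyl group. One neutral molecule stands on the right, a five-membered ring of N7, C1, C8, C4 and C6. The carbon-nitrogen triple bond of the ylide is a double bond in this ring. The new bonds pair the methylene end C1 with the methyl-bearing C8, and C6 with the aryl-bearing C4. The geometries come from B3LYP-D3(BJ)/def2-SVP and stay the same at both levels; the energies are electronic, in the gas phase; by reaction energy is meant the difference between the separate, relaxed molecules of the two sides. This step's reaction energy is -89.8 kcal/mol at B3LYP-D3(BJ)/def2-SVP and -84.8 kcal/mol at B3LYP-D3(BJ)/def2-TZVP, a shift of +5.0 kcal/mol. In this class, with 296 steps counted, the median shift is +5.6 kcal/mol and eight of ten fall between +5.1 kcal/mol and +6.4 kcal/mol; this step, one of those counted, lies under that span. With a further step of this class in hand, the class's rule gives its reaction energy at B3LYP-D3(BJ)/def2-TZVP as the one at B3LYP-D3(BJ)/def2-SVP plus 5.6 kcal/mol, with a margin of 0.8 kcal/mol, that span's farthest reach from its median; that margin is on the change of level alone. Applied to this step, the rule turns -89.8 kcal/mol into -84.2 kcal/mol (plus 5.6 kcal/mol); the value computed at B3LYP-D3(BJ)/def2-TZVP is -84.8 kcal/mol; the difference, 0.6 kcal/mol, is inside the margin; since the margin is the span's longer side, a step beyond the end nearer the median can still lie inside it. With the geometries unchanged, a better level, ωB97M-V/def2-TZVP, gives this step a reaction energy of -94.8 kcal/mol.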